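Let us start with what is on the board, the ring `CCO[C@@H:3]1[C:2](=O)[C:9](OC)=[C:1]1OC`. Four carbons make up this ring. C2 carries the carbonyl oxygen. C3, its neighbour, carries the ethoxy group and a hydrogen. C1, on the other side of C3, carries a methoxy group, and so does C9, which closes the ring back to C2. C1 and C9 share the ring's double bond.

Now the reaction as drawn: `CCO[C@@H:3]1[C:2](=O)[C:9](OC)=[C:1]1OC>>CCO/[CH:3]=[C:1](\OC)[C:9](OC)=[C:2]=O`. C2-C3 breaks, and the ring is open. C1-C3 rises to a double bond, C2-C9 rises to a double bond, and C9-C1 drops to a single bond. C2 ends up with two double bonds, one to C9 and one to its oxygen.

That drawing ends at `CCO/C=C(\OC)C(=C=O)OC`, the Z-alkene. Another path goes from `CCO[C@H:3]1[C:2](=O)[C:9](OC)=[C:1]1OC`, the same ring with C3 drawn in the opposite sense, to `CCO/[CH:3]=[C:1](/OC)[C:9](=[C:2]=O)OC`, the E-alkene. This drawing of the ring is the mirror image of the first, but either enantiomer can take either of the two paths. The bond that breaks is the same in both. What separates them is the drawn geometry about the new double bond between C1 and C3, and the paths go by those names.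

We have three things to ask. How far has C2-C3 stretched at each transition state? How high is each barrier? And what do the atoms of that bond carry in charge?

For what follows, charges are IAO charges and bond orders are Wiberg bond orders in the IAO basis, at B3LYP-D3(BJ)/def2-SVP. How far along are the two saddle points? The transition state is late in both paths.

Take the Z-alkene path. The optimised structure has C2-C3 measuring 2.22 Å at the Z-alkene transition state, with -0.01 e on C3. Turning to the E-alkene path, the saddle point has C2-C3 measuring 2.25 Å at the E-alkene transition state, with -0.04 e on C3.

Now the heights. Energies are given in electronic energy at ωB97M-V/def2-TZVP//B3LYP-D3(BJ)/def2-SVP in the gas phase and a barrier is counted from the reactant at its lowest located minimum, unless something else is named. Going from the Z-alkene path to the E-alkene path raises the barrier in electronic energy above the reactant at its lowest located minimum at ωB97M-V/def2-TZVP//B3LYP-D3(BJ)/def2-SVP in the gas phase by 9.3 kcal/mol, from 28.9 kcal/mol to 38.2 kcal/mol. On these heights, the Z-alkene path is favoured over the E-alkene path, of the paths computed.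

The same saddle points carry energies at the geometry level too. The barrier in electronic energy above the reactant at its lowest located minimum at B3LYP-D3(BJ)/def2-SVP in the gas phase on the Z-alkene path, 24.2 kcal/mol, is lower than that on the E-alkene path, 35.1 kcal/mol.

What of the ends of the two paths? The reaction energy in electronic energy between the reactant and the product, each at its lowest located minimum at ωB97M-V/def2-TZVP//B3LYP-D3(BJ)/def2-SVP in the gas phase on the Z-alkene path, 19.5 kcal/mol, is higher than that on the E-alkene path, 16.1 kcal/mol.

Back to the saddle points, and to what sets them apart. Side by side, C2-C3 at the Z-alkene transition state, 2.22 Å, and that bond at the E-alkene transition state, 2.25 Å, are about the same. At the carbonyl end of the breaking bond, the charge on C2 at the Z-alkene transition state, 0.30 e, is more negative than that at the E-alkene transition state, 0.36 e.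

Does the charge on C2 at the transition state go along with the barrier?

In this pair the lower barrier in electronic energy above the reactant at its lowest located minimum at ωB97M-V/def2-TZVP//B3LYP-D3(BJ)/def2-SVP in the gas phase goes with the less positive charge on C2 at the transition state.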